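`[CH2:3]=[O+:9][O-:7].c1csc([CH:5]=[CH2:4])c1>>c1csc([C@@H:5]2[O:7][O:9][CH2:3][CH2:4]2)c1`

`[CH2:3]=[O+:9][O-:7].N#Cc1ccc([CH:5]=[CH2:4])cc1>>N#Cc1ccc([C@H:5]2[O:7][O:9][CH2:3][CH2:4]2)cc1`

One class holds both reactions shown: taken from left to right as drawn, either one is a 1,3-dipolar cycloaddition of a carbonyl oxide to an alkene.

One change between the two structures: the group on C5, a 2-thienyl ring in the 2-thienyl member and a 4-cyanophenyl ring in the 4-cyanophenyl member. Left-hand side, in both members: two separate molecules. One is the carbonyl oxide, with C3 double-bonded to O9, O9 bonded to O7, a formal plus on O9 and a formal minus on O7. The other is the alkene, with C4 double-bonded to C5, C4 a terminal methylene and C5 bearing one hydrogen and the group. Right-hand side: one molecule with no formal charges, built on a five-membered ring that runs C5, O7, O9, C3, C4 and back to C5. Two bonds form: C3-C4 and O7-C5. C3-O9 drops to a single bond. C4-C5 drops to a single bond. The changed group sits directly on C5 on each side, on an atom whose bonds change: an alkene carbon on the left, a ring carbon on the right. In the 2-thienyl member, the attachment point is a ring carbon next to the ring sulfur. In the 4-cyanophenyl member, the cyano group stands para to the ring's bond to C5.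

A difference of 1.0 kcal/mol or less is too close to call; above that, the lower reaction energy is the more negative or less positive one; only the medium changes; the reaction energies stay electronic and at B3LYP-D3(BJ)/def2-SVP; both reaction energies are defined alike: the difference between the separate, relaxed molecules of the two sides, with the left-hand side subtracted; the same structures, those optimised in the gas phase, are used in both media.

The 2-thienyl member has a reaction energy of -64.1 kcal/mol in the gas phase, the 4-cyanophenyl member one of -65.8 kcal/mol; the difference comes to 1.7 kcal/mol, and the lower value belongs to the 4-cyanophenyl member.

For the reaction energy in a conductor-like polarizable continuum model of acetonitrile the calculation returns -60.1 kcal/mol for the 2-thienyl member and -61.2 kcal/mol for the 4-cyanophenyl member; the difference comes to 1.1 kcal/mol, and the lower value belongs to the 4-cyanophenyl member.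

The difference, the 4-cyanophenyl member's reaction energy less the 2-thienyl member's, is what a formal exchange would cost or give: the 4-cyanophenyl member's reaction forwards together with the 2-thienyl member's backwards.

On going from the gas phase to the conductor-like model of acetonitrile the reaction energy of the 2-thienyl member shifts by +4.0 kcal/mol, the one of the 4-cyanophenyl member by +4.6 kcal/mol: the difference goes from -1.7 kcal/mol to -1.1 kcal/mol, a change of 0.6 kcal/mol.

For 196 counted pairs from 175 reactions of the class, this change of medium shifts a reaction energy by 4.6 kcal/mol and the difference within a pair by 0.6 kcal/mol, median sizes; in eight pairs out of ten the difference changes by at most 1.1 kcal/mol; of 136 pairs with a lower member in the gas phase, that member is still the lower in the conductor-like model of acetonitrile in 127, the other one in none, and the call is too close in 9; the pairs counted for the class include this pair.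

On a further pair from this class, the difference in the gas phase serves as the estimate in the conductor-like model of acetonitrile, to within 1.1 kcal/mol eight times out of ten; the ranking is kept in 127 of 136 ranked pairs; one reaction energy alone shifts by 4.6 kcal/mol in the median, at least double the 0.6 kcal/mol of a difference; whether the continuum model is right in itself, these counts do not say.

Carried over unchanged, this pair's difference would be off by 0.6 kcal/mol, within the 1.1 kcal/mol allowed; the 4-cyanophenyl member stays the lower member, in the gas phase and in the conductor-like model of acetonitrile.

How often such an estimate holds was counted on some computed cases of the class; for further cases it may hold less often.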